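`Brc1ccc([C@@H:4]([C:8]#[CH:2])[O:9][CH:1]=[CH2:3])cc1`

Six atoms carry every change in this step, and at the saddle point they form a ring of six: C3, C1, O9, C4, C8 and C2. What has to be known before any energy is asked for? Only what the drawn structures show. The reactant is `Brc1ccc([C@@H:4]([C:8]#[CH:2])[O:9][CH:1]=[CH2:3])cc1`. C4 bears the bromophenyl ring, the alkyne carbon C8 and the ether oxygen O9; on the other side of O9 stands the vinyl group, C1 and then the methylene end C3. The alkyne ends at C2, which holds a hydrogen.

The product is `Brc1ccc([CH:4]=[C:8]=[CH:2][CH2:3][CH:1]=[O:9])cc1`. One bond forms, C3-C2. One bond breaks, O9-C4. Around them the multiple bonds move by one place. C1-O9 rises to a double bond, and an aldehyde results. C4-C8 rises to a double bond. C3-C1 drops to a single bond. The triple bond C8-C2 is drawn double in the product, so C4, C8 and C2 make up an allene, with the bromophenyl ring still on C4.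

The saddle point and the minima on both sides were optimised at B3LYP-D3(BJ)/def2-SVP in the gas phase. The other levels are single points on those structures. Here the sceptic has questions. How high is the barrier at the level of the geometry? What do the other two levels make of the same step? How many kilocalories separate one such number from the next? Each of these needs a convention, stated once: what follows is electronic energy at B3LYP-D3(BJ)/def2-SVP in the gas phase wherever nothing else is named, with each barrier counted from the reactant at its lowest located minimum.

As for the height of the climb, the barrier in electronic energy above the reactant at its lowest located minimum in the gas phase, always with the saddle point and the minima on both sides as optimised at B3LYP-D3(BJ)/def2-SVP, comes to 23.6 kcal/mol at B3LYP-D3(BJ)/def2-SVP, 22.6 kcal/mol at B3LYP/6-31G(d) and 21.4 kcal/mol at B3LYP-D3(BJ)/6-31G(d).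

What does the step release? At the geometry's own level the calculation finds a reaction energy of -30.4 kcal/mol in electronic energy between the separate, relaxed molecules of the two sides at B3LYP-D3(BJ)/def2-SVP in the gas phase. The first set of single points yields a reaction energy of -32.8 kcal/mol in electronic energy between the separate, relaxed molecules of the two sides at B3LYP/6-31G(d)//B3LYP-D3(BJ)/def2-SVP in the gas phase. From the second set comes a reaction energy of -31.7 kcal/mol in electronic energy between the separate, relaxed molecules of the two sides at B3LYP-D3(BJ)/6-31G(d)//B3LYP-D3(BJ)/def2-SVP in the gas phase.

One question on the barrier is left: what is the shift against the geometry's own level? For the one change of level where it is worked out, going from B3LYP-D3(BJ)/def2-SVP to B3LYP-D3(BJ)/6-31G(d)//B3LYP-D3(BJ)/def2-SVP, in electronic energy in the gas phase, lowers the barrier, counted from the reactant at its lowest located minimum, by 2.2 kcal/mol.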